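`[Rh+2:4]<-1<-2<-3<-4(<-[n:2]5ccc6c(cc(OC)c(c6OC)OC)c5-c5cccc([cH:3]5)OC)([O:1]C(C)=[O:5])<-[cH]5[cH-]1[cH]4[cH]2[cH]53`

The groups next to the metal Rh4 set the scene for this step: `[Rh+2:4]<-1<-2<-3<-4(<-[n:2]5ccc6c(cc(OC)c(c6OC)OC)c5-c5cccc([cH:3]5)OC)([O:1]C(C)=[O:5])<-[cH]5[cH-]1[cH]4[cH]2[cH]53>>[Rh+2:4]<-1<-2<-3<-4<-5(<-[cH]6[cH]4[cH]1[cH-]3[cH]26)(<-[O:1]=C(C)[OH:5])[c:3]1c(cccc1-c1[n:2]5ccc2c(OC)c(OC)c(OC)cc12)OC`. In the starting complex Rh4 holds cyclopentadienyl and acetate. An arrow in the drawing marks a ligand atom that lends electrons to the metal, and arrows from neighbouring carbons stand together for one side-on hold. The ring nitrogen N2 of an isoquinoline completes the set; the benzo ring of this isoquinoline carries methoxy groups, and the carbon beside N2 carries an aryl ring. On that aryl ring, C3 stands between the carbon joined to the isoquinoline and the carbon bearing a methoxy group. Behind both energies and geometries stands OrbMol v2, a neural network potential. In the drawing Rh4-C3 and H3-O5 form while C3-H3 breaks. The step is a carbon-hydrogen cleavage at rhodium in which a bound carboxylate takes the hydrogen. At the start C3 touches Rh4, though the drawing shows no bond. The acetate sits on Rh4 through O1, and its second oxygen, O5, points out toward H3. Opening the carboxylate chelate comes before this step and is not in the barrier. The system carries a single positive charge overall, with no counterion. In the end drawing the acetate has become acetic acid, held on Rh4 through O1, and the aryl carbon C3 is bonded to the metal.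

How far does the metal reach toward C3 along the path? Rh4-C3 goes from 2.41 Å in the starting form to 2.17 Å at the top of the barrier and to 2.03 Å in the final form. How far has the hydrogen travelled at the top of the barrier? In the starting form C3-H3 is 1.09 Å, at the top of the barrier 1.29 Å. H3-O5 passes from 1.35 Å at the top of the barrier to 0.99 Å in the final form. Does it pass in a straight line from C3 to O5? The angle C3-H3-O5 is 171° at the top of the barrier. What becomes of the hold on O1? Rh4-O1 passes from 2.03 Å in the starting form to 2.07 Å at the top of the barrier and to 2.14 Å in the final form. Does the ring containing Rh4, N2 and C3 keep its shape? Rh4-N2 goes from 2.07 Å through 2.07 Å at the top of the barrier to 2.06 Å. The angle N2-Rh4-C3 runs from 77° at the top of the barrier to 78° in the final form. OrbMol v2 was fitted to ωB97M-V/def2-TZVPD; a small network taught at this level on like steps corrected its electronic energies. Zero-point energy is missing from the electronic energies, and a hydrogen moves in this step. Gas-phase electronic energy is meant, counted from the starting form. On this scale the step crosses a 4.0 kcal/mol barrier. The path began from a single starting conformer. The end lies 10.0 kcal/mol below the start, which leaves a barrier of 14.0 kcal/mol for the way back.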